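`Cc1ccc[n:5]c1.CC(C)[C:6](=[O:9])[O:2][OH:4]`

The reacting nitrogen N5 stands in the six-membered ring of `Cc1ccc[n:5]c1`, and a methyl group sits on the ring carbon two bonds from N5. In the peracid `CC(C)[C:6](=[O:9])[O:2][OH:4]`, an isopropyl group sits on the carbonyl carbon C6, which bears a double bond to O9 and a single bond to O2; O2 is bonded to O4 in the peroxide link O4-O2, and O4 bears H4. The product side holds `Cc1ccc[n+:5]([O-:4])c1` and the carboxylic acid `CC(C)[C:6]([OH:9])=[O:2]`. As drawn, from left to right, this step is an oxidation of a pyridine at nitrogen to its N-oxide by a peracid. On the product side two bonds are new: N5-O4 forms between the ring nitrogen and the terminal oxygen of the peracid, and H4-O9 forms at the oxygen that was the carbonyl oxygen. Two bonds are gone: O4-H4 breaks, and O4-O2 breaks. N5 carries a positive formal charge on the product side and O4 a negative one, and O4 has no hydrogen left. At the acid end, C6-O9 drops to a single bond and O2-C6 rises to a double bond, so the carbonyl oxygen of the acid is O2 and its hydroxyl oxygen is O9, bearing H4. O4 alone passes from the peracid to the pyridine ring. Energies, geometries and harmonic frequencies alike come from B3LYP-D3(BJ)/def2-SVP, gas phase; both reaction energies are taken between the separate, relaxed molecules of the two sides, the reactant side's energy being taken off the product side's; in this class two molecules become two others; each species counts as an ideal gas at 1 atm, 298.15 K; what is called the entropy term is minus the temperature times the change of entropy: plus where entropy is lost, minus where it is gained. For this step the calculation gives a reaction energy of -26.0 kcal/mol in electronic energy and of -24.6 kcal/mol in free energy: its correction is +1.4 kcal/mol. As many molecules come out as went in, so free motion is neither won nor lost to speak of: the entropy term alone comes to +0.9 kcal/mol; beside the entropy term stands +0.5 kcal/mol of zero-point energy and thermal enthalpy. Across all classes, over 2,488 computed steps in which two molecules become two others (none larger than 24 non-hydrogen atoms), +1.9 kcal/mol is the median correction, and from -0.1 kcal/mol to +3.9 kcal/mol lie four in five; a step of an unknown class can go by the rule by the count of molecules: its electronic reaction energy alone, with a margin of 3.9 kcal/mol. A step run backwards has the opposite correction, though, so that estimate holds only for steps like those counted. For the 58 steps counted in this class alone the correction has a median of +1.0 kcal/mol and spans +0.8 kcal/mol to +1.7 kcal/mol in four cases of five; this step's own correction lies inside that range. The reaction energy in free energy of a further step of this class is estimated as its electronic reaction energy plus 1.0 kcal/mol, the margin being 0.7 kcal/mol, that range's farthest reach from its median, which covers at least four in five of the counted steps; both margins are on the correction between the two kinds of energy, neither on the level's own error; this class's margin exceeds half of its median correction (0.7 kcal/mol against 1.0 kcal/mol): four in five counted steps are corrected the same way, by anything from +0.8 kcal/mol to +1.7 kcal/mol, so the class's rule gives the sign rather than the amount. On this step the rule by the count of molecules adds nothing: -26.0 kcal/mol against -24.6 kcal/mol computed, 1.4 kcal/mol apart, inside the count's margin of 3.9 kcal/mol. The class's rule, worked likewise: -26.0 kcal/mol plus 1.0 kcal/mol gives -25.0 kcal/mol, and that lies 0.4 kcal/mol from the computed -24.6 kcal/mol, inside the class's margin of 0.7 kcal/mol; the nearer estimate is the class's.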